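Notes on this step, groups on the reacting atoms to start. On the left of `COC[C@H:8]([CH:2]=[CH2:4])[O:3][C:1](C)=[CH2:5]>>COC/[CH:8]=[CH:2]/[CH2:4][CH2:5][C:1](C)=[O:3]`, C8 carries a hydrogen, the methoxymethyl group, the vinyl unit of C2 and C4, and the ether oxygen O3. On the other side of O3 stands C1, which bears a methyl group and is double-bonded to the methylene end C5. One oxygen thus links two unsaturated arms: C2 and C4 hang on C8, and C5 hangs on C1. Walking along the chain from C5 through C1, O3, C8 and C2 to C4, I count six atoms, and both ends of that chain are methylene carbons.

Now the right-hand side. A new carbon-carbon bond joins those two ends: C5-C4 forms. O3-C8 breaks in the same step. The four bonds in between change as well: C1-O3 rises to a double bond, C5-C1 drops to a single bond, C8-C2 rises to a double bond, and C2-C4 drops to a single bond. The product is an open chain: a methyl ketone at C1 with O3 as its carbonyl oxygen, then the two methylene carbons C5 and C4, then the alkene of C2 and C8, drawn trans, and at the end the methoxymethyl group. C8 is a stereocentre in the reactant. In the product it is an alkene carbon. At the transition state the reacting atoms form a ring of six atoms, a boat.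

How high is the barrier to that boat? Energies are electronic, at B3LYP-D3(BJ)/def2-SVP; the barrier is counted from the minimum at the reactant end of the path; each number in a solvent rests on single points at the gas-phase geometries and is set against the gas phase; 0.5 kcal/mol or less counts as about the same. The calculation finds a barrier of 27.2 kcal/mol in the gas phase for this step. The conductor-like model lowers the barrier by 1.6 kcal/mol in acetonitrile and lowers it by 0.8 kcal/mol in toluene. SMD lowers the barrier by 1.3 kcal/mol in acetonitrile and lowers it by 0.8 kcal/mol in toluene. For each solvent the two continuum models, the conductor-like one and SMD, give barriers within 0.5 kcal/mol of each other. The charges are IAO charges. The labelled atoms are, as drawn, the ether oxygen O3, its two neighbours C1 and C8, the methylene end C5, and the vinyl carbons C2 and C4; at them C5-C4 forms, O3-C8 breaks, C1-O3 and C8-C2 each rise to a double bond, and C5-C1 and C2-C4 each drop to a single bond. Signs aside, the labelled atoms bear about as much charge at the transition state as at the reactant end of the path. Of every 100 steps computed alike whose labelled atoms bear about as much charge, signs aside, at the transition state, acetonitrile in the conductor-like model lowers the barrier in 48, leaves it about the same in 35 and raises it in 17: this step is one of the 48 with the lower barrier; in SMD acetonitrile lowers this step's barrier.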